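In `CC[C:3](=[O:1])[CH2:2][B:7](C)C>>CC[C:3]([O:1][B:7](C)C)=[CH2:2]` you can start with the groups: an ethyl group sits on C3, two hydrogens sit on C2, and two methyl groups sit on B7. The step drawn here, read from left to right, is a 1,3-shift of boron from carbon to oxygen in an alpha-boryl ketone. What is the molecule on the left? It is a ketone: C3 is double-bonded to O1 and single-bonded to C2, and C2 holds the boron atom B7, whose three partners are all carbons. And on the right? Here C3 is double-bonded to C2, a methylene end, and O1 is singly bonded to both C3 and B7. The partners of B7 on this side are O1 and two methyl carbons. Which bond is new? B7-O1 forms. Which is gone? B7-C2 breaks. What happens along the chain? C2-C3 rises to a double bond, and C3-O1 drops to a single bond. Both levels are run on one set of geometries, from B3LYP-D3(BJ)/def2-SVP; the comparison is of electronic energies in the gas phase; by reaction energy is meant the difference between the reactant and the product, each at its lowest located minimum. This step's reaction energy reads -19.1 kcal/mol at M06-2X/def2-TZVP and -16.6 kcal/mol at ωB97M-V/def2-TZVP: the reaction energy shifts by +2.5 kcal/mol. Within the class, over 68 counted steps, the same change of level shifts the reaction energy by +2.8 kcal/mol in the median, by +2.5 kcal/mol to +3.6 kcal/mol in eight of ten; this step, one of those counted, lies at the lower end of that span. On a further step of the class, the reaction energy at ωB97M-V/def2-TZVP is estimated as the one at M06-2X/def2-TZVP plus 2.8 kcal/mol, usually to within 0.8 kcal/mol, that span's farthest reach from its median; it is the shift's spread that the margin measures: how near either level comes to the true value is another matter. This step by the rule: -19.1 kcal/mol plus 2.8 kcal/mol comes to -16.3 kcal/mol; the calculation at ωB97M-V/def2-TZVP has -16.6 kcal/mol, 0.3 kcal/mol away, inside the margin.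

How often such an estimate holds was counted on some computed cases of the class; for further cases it may hold less often.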